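`Cl[C:2]#[N+:4][O-:6].CC(=O)[C:3]1=[CH:8]CCCC1`

Let us start with the ring in which everything happens. Five atoms make it up: C2, N4 and O6 from `Cl[C:2]#[N+:4][O-:6]`, and C8 and C3 from `CC(=O)[C:3]1=[CH:8]CCCC1`. C2 carries the chlorine, N4 sits in the middle of the three-atom unit with its formal positive charge, and O6 is the terminal oxygen with the formal negative charge. On the other partner, C3 is the ring carbon that bears the acetyl group, and C8 is its neighbour across the double bond, carrying one hydrogen.

We draw the product next to them, `CC(=O)[C@@:3]12CCCC[C@@H:8]1[C:2](Cl)=[N:4][O:6]2`, and read off the changes. C2-C8 forms. O6-C3 forms. The bond C2-N4, drawn triple in the reactant, drops to a double bond, and C8-C3 drops to a single bond. The new five-membered ring shares the C8-C3 edge with the six-membered carbocycle that was already there.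

Now the questions we write on the board. Where on the path does the transition state lie? How high is it? Do the two new bonds change together, or one after the other?

A word on conventions as we set off along the path: the level is B3LYP-D3(BJ)/def2-SVP in the gas phase and the energies are given in electronic energy, unless something else is named; a barrier is counted from the complex of the two partners. Also, by bond order is meant the Wiberg bond order in the IAO basis, by charge the IAO charge.

We walk from the reactant end and stop at the top of the energy profile, where the thing to look at is how the carbon end and the oxygen end of the three-atom unit stand against C8 and C3: at 23% of the stretch of the path in which the bonds change the electronic energy at B3LYP-D3(BJ)/def2-SVP in the gas phase is 10.1 kcal/mol above the complex of the two partners, with C2-C8 at 2.23 Å (bond order 0.27), O6-C3 at 2.49 Å (0.14). As a height, the calculation finds a barrier in electronic energy above the complex of the two partners at B3LYP-D3(BJ)/def2-SVP in the gas phase that comes to 10.1 kcal/mol. Re-evaluating the energy on the same geometries yields a barrier in electronic energy above the complex of the two partners at ωB97M-V/def2-TZVP//B3LYP-D3(BJ)/def2-SVP in the gas phase that comes to 13.2 kcal/mol.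

From the top we go on toward the product. What we watch now is each of the two contacts on its own: its length, its bond order, and the energy that goes with them. We pick a stop on the product side of the path, where we find that at 74% of the stretch of the path in which the bonds change the electronic energy at B3LYP-D3(BJ)/def2-SVP in the gas phase is 18.3 kcal/mol below the complex of the two partners, with C2-C8 at 1.59 Å (bond order 0.92), O6-C3 at 1.97 Å (0.59).

That leaves the question of sequence, which we put to the whole path and not to any single stop on it. On that, the computed bond orders show that along the path O6-C3 lags behind C2-C8.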